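How far does the computed barrier of this step shift between the two calculations, and what margin do I keep on a further step of its class?

Start with the groups on the reacting atoms in `C/[N:7]=[N+:9](\C)[N-:5]C1CCC1.[CH:3]#[CH:1]>>C[N:7]1[N:9](C)[N:5](C2CCC2)[CH:1]=[CH:3]1`. As drawn, from left to right, this step is a 1,3-dipolar cycloaddition of an azimine to an alkyne. The azimine is a chain of three nitrogens. N7, at one end, carries a methyl group and is double-bonded to the central N9, which carries a second methyl group and the formal positive charge. N5, at the other end, carries the formal negative charge and a cyclobutyl group, a four-membered carbon ring joined through one of its carbons. The partner is acetylene: C3 and C1 each carry one hydrogen and share a triple bond. Two bonds form, N7-C3 and N5-C1. N7-N9 drops to a single bond, and C3-C1 is a double bond in the product. The three nitrogens and the two carbons make up a five-membered ring in the product, which has no formal charges.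

A barrier is counted from the separated molecules; barriers are told in electronic energy, at B3LYP-D3(BJ)/def2-SVP; the geometries are those optimised in the gas phase, and a solvent model enters by single-point energies on them. In a conductor-like polarizable continuum model of acetonitrile this step's barrier is 16.5 kcal/mol; in the SMD (solvation model based on density) continuum model of acetonitrile it is 15.4 kcal/mol, a shift of -1.1 kcal/mol with the change of model. Taking the 418 counted steps of the class together, the same change of model shifts the barrier by -1.0 kcal/mol in the median, and by -1.5 kcal/mol to -0.5 kcal/mol in eight of ten; this step is one of the counted; it lies within that span. With a further step of the class in view, the barrier in the SMD model of acetonitrile is estimated as the one in the conductor-like model of acetonitrile less 1.0 kcal/mol; the margin on that is 0.5 kcal/mol, the farthest that the span runs from its median; no error of a continuum model is in that margin, only the spread of the shift. For the step at hand, 16.5 kcal/mol less 1.0 kcal/mol gives 15.5 kcal/mol, while the SMD model of acetonitrile gives 15.4 kcal/mol; the two lie 0.1 kcal/mol apart, inside the margin; had nothing been taken off, 1.1 kcal/mol would lie between the two.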